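`C[C:1]([CH3:10])=[C:9](C)[CH-:8][N+:3]#[C:7]c1ccc(F)cc1`

The bonds to account for are H10-C10 and H10-C7, in this reaction: `C[C:1]([CH3:10])=[C:9](C)[CH-:8][N+:3]#[C:7]c1ccc(F)cc1>>C[C:1](=[CH2:10])/[C:9](C)=[CH:8]\[N:3]=[CH:7]\c1ccc(F)cc1`. H10-C10 breaks and H10-C7 forms. The hydrogen named H10 leaves the methyl carbon C10 and ends up on C7, the carbon that carries the fluorophenyl ring. The step drawn here, read from left to right, is a [1,6] shift of hydrogen from a methyl group, cis to the dipole on the far carbon of the vinyl group, to the nitrile carbon of a C-vinyl nitrile ylide, giving a 2-azatriene.

The rest of the drawing rearranges around that hydrogen. C10-C1 rises to a double bond, C1-C9 drops to a single bond, and C9-C8 rises to a double bond. The triple bond of the reactant is a double bond in the product. The formal charges on C8 and N3 are gone on the right-hand side, and the product carries none.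

The saddle point of this step and the minima on both sides were optimised at B3LYP-D3(BJ)/def2-SVP in gas phase. Every other level here is a single point on those same geometries. How high is the barrier for the hydrogen's trip? How far does that figure differ from level to level? Before I quote a figure for this step to a colleague, I want to see how much it depends on the level chosen. Unless something else is named, barriers are counted from the reactant at its lowest located minimum and given in electronic energy, in the gas phase, at B3LYP-D3(BJ)/def2-SVP.

I take the differences ahead of the barriers themselves, one level at a time, each set against the geometry's own level. To begin, with B3LYP-D3(BJ)/def2-SVP as the reference, B3LYP/6-31G(d)//B3LYP-D3(BJ)/def2-SVP gives a barrier, counted from the reactant at its lowest located minimum, that is 1.7 kcal/mol higher, in electronic energy in the gas phase. Staying with the same basis set, from B3LYP-D3(BJ)/def2-SVP to B3LYP-D3(BJ)/6-31G(d)//B3LYP-D3(BJ)/def2-SVP the barrier, counted from the reactant at its lowest located minimum, moves by 0.0 kcal/mol: the two values count as about the same; both barriers are in electronic energy in the gas phase. A different method enters next, and with B3LYP-D3(BJ)/def2-SVP as the reference, M06-2X/6-311+G(d,p)//B3LYP-D3(BJ)/def2-SVP gives a barrier, counted from the reactant at its lowest located minimum, that is 3.4 kcal/mol higher, in electronic energy in the gas phase. The same method on another basis set is next in line, and with B3LYP-D3(BJ)/def2-SVP as the reference, M06-2X/6-31G(d)//B3LYP-D3(BJ)/def2-SVP gives a barrier, counted from the reactant at its lowest located minimum, that is 2.5 kcal/mol higher, in electronic energy in the gas phase. For the remaining level, with B3LYP-D3(BJ)/def2-SVP as the reference, ωB97X-D/def2-SVP//B3LYP-D3(BJ)/def2-SVP moves the barrier, counted from the reactant at its lowest located minimum, by no more than 0.8 kcal/mol, in electronic energy in the gas phase: the two values count as about the same.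

Now the barriers themselves, opening with the geometry's own level and then in that same order. For the hydrogen moving from C10 to C7, on the geometries optimised at B3LYP-D3(BJ)/def2-SVP, the saddle point's and those of the minima on both sides, the barrier in electronic energy above the reactant at its lowest located minimum in the gas phase comes to 11.6 kcal/mol at B3LYP-D3(BJ)/def2-SVP, 13.3 kcal/mol at B3LYP/6-31G(d), 11.6 kcal/mol at B3LYP-D3(BJ)/6-31G(d), 15.0 kcal/mol at M06-2X/6-311+G(d,p), 14.1 kcal/mol at M06-2X/6-31G(d) and 12.4 kcal/mol at ωB97X-D/def2-SVP.

What about the end of the path, the product set against the reactant? The geometry's own level returns a reaction energy of -25.3 kcal/mol between the reactant and the product, each at its lowest located minimum, in electronic energy at B3LYP-D3(BJ)/def2-SVP in the gas phase. Next stands a reaction energy of -26.0 kcal/mol between the reactant and the product, each at its lowest located minimum, in electronic energy at B3LYP/6-31G(d)//B3LYP-D3(BJ)/def2-SVP in the gas phase. Then comes a reaction energy of -26.5 kcal/mol between the reactant and the product, each at its lowest located minimum, in electronic energy at B3LYP-D3(BJ)/6-31G(d)//B3LYP-D3(BJ)/def2-SVP in the gas phase. The other method gives a reaction energy of -27.7 kcal/mol between the reactant and the product, each at its lowest located minimum, in electronic energy at M06-2X/6-311+G(d,p)//B3LYP-D3(BJ)/def2-SVP in the gas phase. On its other basis set, that method gives a reaction energy of -28.1 kcal/mol between the reactant and the product, each at its lowest located minimum, in electronic energy at M06-2X/6-31G(d)//B3LYP-D3(BJ)/def2-SVP in the gas phase. The remaining level gives a reaction energy of -25.7 kcal/mol between the reactant and the product, each at its lowest located minimum, in electronic energy at ωB97X-D/def2-SVP//B3LYP-D3(BJ)/def2-SVP in the gas phase.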